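Can a calculation separate the four ways in which the diene `[CH2:2]=[CH:4][C:7](=[CH2:8])S(C)(=O)=O` and the amide `[CH2:5]=[CH:9]C(N)=O` can close a six-membered ring? To answer that, start from the structures. In the diene the sulfonyl group stands on C7, and the two ends are C2 and C8. In the amide, C9 carries the amide group and C5 is the methylene end. Two pairings are open. In the para pairing C2-C9 and C8-C5 form, as in `CS(=O)(=O)[C:7]([CH:4]=[CH2:2])=[CH2:8].NC(=O)[CH:9]=[CH2:5]>>CS(=O)(=O)[C:7]1=[CH:4][CH2:2][C@H:9](C(N)=O)[CH2:5][CH2:8]1`. In the meta pairing C2-C5 and C8-C9 form, as in `CS(=O)(=O)[C:7]([CH:4]=[CH2:2])=[CH2:8].NC(=O)[CH:9]=[CH2:5]>>CS(=O)(=O)[C:7]1=[CH:4][CH2:2][CH2:5][C@@H:9](C(N)=O)[CH2:8]1`. Either way two new bonds form, C4-C7 rises to a double bond, and C2-C4 and C7-C8 drop to single bonds, as does the double bond of the amide.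

Each pairing then goes by two names, with the same bonds. The endo para path ends at `CS(=O)(=O)C1=CC[C@H](C(N)=O)CC1` and the exo para path at `CS(=O)(=O)C1=CC[C@@H](C(N)=O)CC1`. The endo meta path ends at `CS(=O)(=O)C1=CCC[C@@H](C(N)=O)C1` and the exo meta path at `CS(=O)(=O)C1=CCC[C@H](C(N)=O)C1`. Within each pairing the two products drawn are mirror images, and the hand shown is arbitrary: each path gives both enantiomers. At all four transition states the reacting atoms form a ring of six atoms, and the carbonyl group of the amide is s-cis to the reacting double bond beside it.

What has to be known? How far have the new bonds come at each transition state? How high is each barrier? And can those barriers be told apart?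

Begin with the bonds, and with what progress means here: bond orders are Wiberg bond orders in the IAO basis, at B3LYP-D3(BJ)/def2-SVP. Take the endo para path. C2-C9 has made 27% of its change in bond order at the transition state of the endo para path, and C8-C5 has made 39% of its change in bond order. On average the two forming bonds stand at 33% of their change in bond order, and the structure has a synchronicity of 0.81 at the transition state of the endo para path.

The endo meta path joins other atoms. How far has each of its new bonds come? C2-C5 has made 39% of its change in bond order at the transition state of the endo meta path, and C8-C9 has made 29% of its change in bond order. On average the two forming bonds stand at 34% of their change in bond order, and the structure has a synchronicity of 0.85 at the transition state of the endo meta path.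

Does the other name alter what the para pairing shows? C2-C9 has made 27% of its change in bond order at the transition state of the exo para path, and C8-C5 has made 42% of its change in bond order. On average the two forming bonds stand at 34% of their change in bond order, and the structure has a synchronicity of 0.79 at the transition state of the exo para path.

That leaves the exo meta path. C2-C5 has made 35% of its change in bond order at the transition state of the exo meta path, and C8-C9 has made 30% of its change in bond order. Which of the two has come further? At the transition state of the exo meta path, C2-C5 and C8-C9 are about equally far along. On average the two forming bonds stand at 33% of their change in bond order at the transition state of the exo meta path, and the structure has a synchronicity of 0.93 at the transition state of the exo meta path.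

Where do these saddle points stand on the way from the separated molecules? The transition state is early in all four paths.

Now the heights of the four saddle points. Barriers are counted from the separated molecules; unless something else is named they are given in electronic energy, in the gas phase, at ωB97M-V/def2-TZVP//B3LYP-D3(BJ)/def2-SVP. What does each path come to? In rising order of the barrier in electronic energy above the separated molecules at ωB97M-V/def2-TZVP//B3LYP-D3(BJ)/def2-SVP in the gas phase: the exo meta path, 12.3 kcal/mol, and the endo meta path, 12.7 kcal/mol, and the exo para path, 12.8 kcal/mol, and the endo para path, 12.9 kcal/mol, about the same.

Can the two meta paths be told apart? The barrier in electronic energy above the separated molecules at ωB97M-V/def2-TZVP//B3LYP-D3(BJ)/def2-SVP in the gas phase of the endo meta path and that of the exo meta path lie 0.4 kcal/mol apart, which counts as about the same. Can one of the two be named? The exo meta path and the endo meta path lie too close to name a winner. And across all four, the series shows a range of 0.6 kcal/mol between the lowest and the highest value of the barrier in electronic energy above the separated molecules at ωB97M-V/def2-TZVP//B3LYP-D3(BJ)/def2-SVP in the gas phase in the series.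

What of the far side of each path, the products? In rising order of the reaction energy in electronic energy between the separate, relaxed molecules of the two sides at ωB97M-V/def2-TZVP//B3LYP-D3(BJ)/def2-SVP in the gas phase: the exo meta path, -51.7 kcal/mol, and the endo meta path, -51.6 kcal/mol, and the endo para path, -51.4 kcal/mol, and the exo para path, -51.4 kcal/mol, about the same. The small gap between the two enantiomers of the meta product can only come from the conformers computed.

A sceptic still asks what the barriers look like with the method that produced the geometries. The calculation has a barrier on the endo para path of 5.3 kcal/mol in electronic energy above the separated molecules at B3LYP-D3(BJ)/def2-SVP in the gas phase. Beside it stands a barrier on the endo meta path of 4.6 kcal/mol in electronic energy above the separated molecules at B3LYP-D3(BJ)/def2-SVP in the gas phase. Then comes a barrier on the exo para path of 6.3 kcal/mol in electronic energy above the separated molecules at B3LYP-D3(BJ)/def2-SVP in the gas phase. The fourth entry is a barrier on the exo meta path of 6.1 kcal/mol in electronic energy above the separated molecules at B3LYP-D3(BJ)/def2-SVP in the gas phase.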